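Here is the drawing, colleagues: `C=[C-:6][N@+:1](C)(NC)[C:3](=C)C>>C=[C:6]([C:3](=C)C)[N:1](C)NC`. The forecaster thought of a shift in an ylide.

Let us read the board as it did. On the left we see a formal negative charge on the vinyl carbon C6 and a formal positive charge on N1, and C6 is bonded directly to N1. N1 also carries a methyl group, a methylamino group and C3, the carbon of the isopropenyl group. On the right C3 is bonded to C6, and N1 carries no formal charge. Two bonds change: C6-C3 forms and N1-C3 breaks.

The forecaster pictured an attack of C6 on C3 with N1-C3 breaking as C6-C3 forms. The forecaster pictured the three atoms as a tight triangle with both bonds stretched at once. The new bond would be well short of a formed bond at the saddle point. The old bond would be substantially broken there and would keep clear residual overlap.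

For the height of the barrier, the forecaster reasoned that the isopropenyl group should ease the shift. C3 should spread developing radical or anionic character over the terminal methylene. The forecaster thought that the methylamino group would push lone-pair density toward N1 and would weaken N1-C3. The forecaster concluded that these effects would bring the barrier down.

For the position of the saddle point, collapse of the charge-separated ylide into a neutral conjugated diene was thought to give a large driving force. The forecaster thought that this pull would move the saddle point toward the reactant. The forecaster judged that both bonds would still stand about midway. The forecaster concluded that the transition state would be central.

Now we turn to the calculation, which locates a saddle point with a single imaginary frequency of 545i cm-1. The path runs in one stage. Before we talk about energies we fix the convention: what follows is electronic energy at ωB97M-V/def2-TZVP on geometries from B3LYP-D3(BJ)/def2-SVP in the gas phase wherever nothing else is named, with each barrier counted from the minimum at the reactant end of the path. The barrier in electronic energy above the minimum at the reactant end of the path in the gas phase, always with the saddle point and the minima on both sides as optimised at B3LYP-D3(BJ)/def2-SVP, comes to 22.2 kcal/mol at B3LYP-D3(BJ)/def2-SVP, 25.6 kcal/mol at M06-2X/def2-TZVP and 27.1 kcal/mol at ωB97M-V/def2-TZVP. The blind forecast of 21.0 kcal/mol for the barrier in electronic energy above the minimum at the reactant end of the path at ωB97M-V/def2-TZVP//B3LYP-D3(BJ)/def2-SVP in the gas phase was 6.1 kcal/mol too low. For the whole step we have a -63.6 kcal/mol reaction energy in electronic energy between the minima at the two ends of the path at ωB97M-V/def2-TZVP//B3LYP-D3(BJ)/def2-SVP in the gas phase.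

Now we go to the board with the two bonds, the new one to begin with. For C6-C3 the calculation gives C6-C3 at 1.49 Å at the product end of the path and C6-C3 at 1.79 Å at the transition state. The forecast of 2.05 Å for C6-C3 was 0.26 Å too long. Then we take the old bond, where we set N1-C3 at 1.49 Å at the reactant end of the path beside N1-C3 at 1.62 Å at the transition state. The forecast of 1.92 Å for N1-C3 was 0.30 Å too long.

Lengths alone give us no common scale for the two bonds, so we add one more measure: the charges are IAO charges and the bond orders are of Wiberg's kind, in the IAO basis, at B3LYP-D3(BJ)/def2-SVP. We read a C6-C3 bond order of 0.55 at the transition state and an N1-C3 bond order of 0.69. On the carbon that carried the formal negative charge, we compare a charge of -0.35 e on C6 at the reactant end of the path with a charge of -0.15 e on C6 at the transition state. Looking at the motion itself, of the stretching of the two forming and breaking bonds in the imaginary mode, C6-C3 makes up 68%. C6-C3 has covered 54% of the way to its product bond order at the transition state, and N1-C3 has covered 27% of the way to its product bond order. N1-C3 is thus less far along than the forecaster's guess of about midway. On average the two forming and breaking bonds stand at 40% of their change in bond order. That leaves the overall look of the structure: the blind forecast that the transition state would be central holds: this is a central transition state.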